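`CO/[CH:1]=[CH:2]/[CH:3]=[CH2:9].C=C[CH:5]=[O:8]>>C=C[C@H:5]1[C@H:1](OC)[CH:2]=[CH:3][CH2:9][O:8]1`

Drawn are a butadiene bearing a methoxy group at one terminus and an enal whose carbonyl group, with its vinyl group left untouched, closes a six-membered ring containing one oxygen; C1-C5 forms and C9-O8 forms. Is it the carbonyl carbon of the enal whose charge turns negative by the greatest amount on the way to the transition state?

In the names used from here on, partner A is `[CH2:9]=[CH:3]/[CH:2]=[CH:1]/OC`, which bears C1, C2, C3 and C9, and partner B is `C=C[CH:5]=[O:8]`, which bears C5 and O8. For these two molecules, where the path begins, the two partners lie side by side in one complex.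

The IAO charges on the labelled atoms, at B3LYP-D3(BJ)/def2-SVP, in e, each at the reactant end of the path, at the transition state and at the product end: C1 0.07, 0.06, 0.08; C2 -0.23, -0.16, -0.17; C3 -0.13, -0.18, -0.16; C9 -0.29, -0.11, -0.04; C5 0.25, 0.11, 0.08; O8 -0.38, -0.40, -0.39. C5 is the carbonyl carbon, placed between the vinyl group and O8, and on the way to the transition state C5 has become more negative by 0.14 e: the largest such shift among the labelled atoms. C9 is the unsubstituted methylene end of the diene, the carbon that becomes bonded to the carbonyl oxygen, and the largest shift toward positive charge among the labelled atoms on the way to the transition state is C9's: 0.18 e. For the methoxy-bearing molecule with all its atoms counted, partner A as a whole bears a net charge of +0.23 e at the transition state: it has given up that much negative charge to the other partner.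

The Wiberg bond orders (IAO basis, at B3LYP-D3(BJ)/def2-SVP) of the bonds that change, again at the reactant end of the path, the transition state and the product end: C1-C5 0.01, 0.37, 0.94; C9-O8 0.01, 0.51, 0.97; C2-C3 1.10, 1.46, 1.91; C1-C2 1.74, 1.35, 1.00; C3-C9 1.89, 1.35, 1.02; C5-O8 1.86, 1.35, 0.94. Over the bonds that form or break (C1-C5 and C9-O8), and not over those that only change their order, the synchronicity at the transition state comes to 0.86; at 1 all of them would have gone through the same share of their change in bond order. Reactant end of the path, transition state, product end: in that order, the sum of the Wiberg orders of the changing bonds that end at one atom: C5 (C1-C5 and C5-O8): 1.87, 1.72, 1.88, the transition state's the lowest of the three; C9 (C9-O8 and C3-C9): 1.90, 1.86, 1.99, the transition state's neither the lowest nor the highest of the three by as much as 0.10.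

The reacting atoms C1, C2, C3, C9, O8 and C5 make up a ring of six atoms at the exo transition state, for which the calculation gives a 32.1 kcal/mol barrier in electronic energy above the separated molecules at ωB97M-V/def2-TZVP//B3LYP-D3(BJ)/def2-SVP in the gas phase.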